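Two new bonds have to be made in `N#Cc1ccc(/[CH:8]=[N+:7]2/CCC(=O)[N-:2]2)cc1.[CH2:6]=[O:1]>>N#Cc1ccc([C@H:8]2[N:7]3CCC(=O)[N:2]3[CH2:6][O:1]2)cc1`: C8-O1 and N2-C6 form. On the side of what is given up, C8-N7 drops to a single bond and O1-C6 drops to a single bond. What do the structures bring to this? N7 carries the formal positive charge and N2 the formal negative one. These two nitrogens are bonded to each other inside a ring, and an amide carbonyl group of that ring stands on N2. C8 bears a benzene ring with a cyano group, while C6 and O1 make up the carbonyl group of the second molecule. In the product, C8, N7, N2, C6 and O1 are joined in one new ring.

As drawn, from left to right, this step is a 1,3-dipolar cycloaddition of an azomethine imine to a carbonyl group.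

What has to be known next is a height. A barrier is always a barrier at some level, so a sceptic asks two things: which level found the structures, and what does a different level say about the same structures? The saddle point and the minima on both sides were optimised at B3LYP-D3(BJ)/def2-SVP, and every other level here is a single point on those geometries. The level is B3LYP-D3(BJ)/def2-SVP in the gas phase, the energies are given in electronic energy and a barrier is counted from the separated molecules, unless something else is named. For the step, the calculation gives a 4.1 kcal/mol barrier at B3LYP-D3(BJ)/def2-SVP in the gas phase, in electronic energy, above the separated molecules. And what separates the two ends of the step? They stand apart by a reaction energy of -23.3 kcal/mol at B3LYP-D3(BJ)/def2-SVP in the gas phase, in electronic energy, between the separate, relaxed molecules of the two sides.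

What happens with another functional and the basis set unchanged? That single point yields a 3.4 kcal/mol barrier at ωB97X-D/def2-SVP//B3LYP-D3(BJ)/def2-SVP in the gas phase, in electronic energy, above the separated molecules. With B3LYP-D3(BJ)/def2-SVP as the reference, ωB97X-D/def2-SVP//B3LYP-D3(BJ)/def2-SVP moves the barrier, counted from the separated molecules, by no more than 0.7 kcal/mol, in electronic energy in the gas phase: the two values count as about the same. What becomes of the two ends? Their separation comes out as a reaction energy of -32.5 kcal/mol at ωB97X-D/def2-SVP//B3LYP-D3(BJ)/def2-SVP in the gas phase, in electronic energy, between the separate, relaxed molecules of the two sides.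

One change remains to be tested: that same functional on another basis set. What does it give for the saddle point? Here the structures carry a 5.4 kcal/mol barrier at ωB97X-D/6-311+G(d,p)//B3LYP-D3(BJ)/def2-SVP in the gas phase, in electronic energy, above the separated molecules. With B3LYP-D3(BJ)/def2-SVP as the reference, ωB97X-D/6-311+G(d,p)//B3LYP-D3(BJ)/def2-SVP gives a barrier, counted from the separated molecules, that is 1.3 kcal/mol higher, in electronic energy in the gas phase. For the two ends, this single point has a reaction energy of -27.7 kcal/mol at ωB97X-D/6-311+G(d,p)//B3LYP-D3(BJ)/def2-SVP in the gas phase, in electronic energy, between the separate, relaxed molecules of the two sides.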